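`C[N-:3][N+:6]#[C:2]C(F)(F)F.Fc1ccccc1C[C:5]#[CH:9]`

Five atoms form the ring in which the bonds change: C2, N6 and N3 from one partner, C5 and C9 from the other. The reaction as drawn is `C[N-:3][N+:6]#[C:2]C(F)(F)F.Fc1ccccc1C[C:5]#[CH:9]>>C[n:3]1[n:6][c:2](C(F)(F)F)[cH:9][c:5]1Cc1ccccc1F`.

The step drawn here, read from left to right, is a 1,3-dipolar cycloaddition of a nitrile imine to an alkyne.

Start with the partner `C[N-:3][N+:6]#[C:2]C(F)(F)F`. Its atoms N3, N6 and C2 stand in a row. N3 carries a methyl group and a formal negative charge, N6 carries a formal positive charge and is triple-bonded to C2, and C2 carries the trifluoromethyl group. The other partner, `[CH:9]#[C:5]Cc1ccccc1F`, has its triple bond between C5 and C9. C9 is the end of the chain and bears a hydrogen, and C5 bears a methylene group that leads to a benzene ring with a fluorine right next to the point of attachment.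

The drawing pairs the ends: C2 goes to C9 and N3 goes to C5, so two new bonds form, C2-C9 and N3-C5. The product, `C[n:3]1[n:6][c:2](C(F)(F)F)[cH:9][c:5]1Cc1ccccc1F`, has the methyl group on N3, the trifluoromethyl group on C2, the fluorinated benzyl group on C5 and the hydrogen on C9. The old triple bond C9-C5 is now a bond of the new ring, and so are N6-N3 and C2-N6.

What the drawing leaves open is the path between these structures: how high it climbs, and in what order the bonds come.

The setting, unless another is named: electronic energy, B3LYP-D3(BJ)/def2-SVP, the gas phase; a barrier is measured from the complex of the two partners. Bond orders are Wiberg bond orders in the IAO basis.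

The atoms to watch are C2 and C9 on one side, N3 and C5 on the other. In the calculation, at 2% of the stretch of the path in which the bonds change the electronic energy at B3LYP-D3(BJ)/def2-SVP in the gas phase is 6.8 kcal/mol above the complex of the two partners, with C2-C9 at 2.50 Å (bond order 0.09), N3-C5 at 2.74 Å (0.06).

Where does the transition state lie on this path? In the computed path, the transition state is reached at 17% of the stretch of the path in which the bonds change. And how high is it? The computed climb comes out as a barrier of 8.8 kcal/mol in electronic energy above the complex of the two partners at B3LYP-D3(BJ)/def2-SVP in the gas phase. Beside it stands a barrier of 11.9 kcal/mol in electronic energy above the complex of the two partners at ωB97M-V/def2-TZVP//B3LYP-D3(BJ)/def2-SVP in the gas phase.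

Is that an early or a late transition state? Early or late is judged here by the bond orders: on average the two forming bonds have come 15% of their way at the transition state (early under 40%, late over 60%), which makes it early; the place on the way, in per cent of the stretch, is a second measure.

Do C2-C9 and N3-C5 change together or one after the other? Along the path C2-C9 changes before N3-C5. C2-C9 reaches half of its change at 39% of the stretch of the path in which the bonds change, and N3-C5 reaches half of its change at 60% of that stretch.

Look again at C2-C9 and N3-C5. The calculation finds that at 49% of the stretch of the path in which the bonds change the electronic energy at B3LYP-D3(BJ)/def2-SVP in the gas phase is 13.4 kcal/mol below the complex of the two partners, with C2-C9 at 1.69 Å (bond order 0.87), N3-C5 at 2.30 Å (0.50).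

At 49% of that stretch the path is not yet at its end: the energy there lies 97.6 kcal/mol above the minimum at the product end of the path. The calculation gives a reaction energy in electronic energy between the minima at the two ends of the path at B3LYP-D3(BJ)/def2-SVP in the gas phase that comes to -111.0 kcal/mol.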